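`O=[C:8]1O[CH:3]1O.N=[C:2]=[CH2:4]`

Two bonds have to be made, C3-C2 and C4-C8, and one has to be broken, C3-C8, in the reaction `O=[C:8]1O[CH:3]1O.N=[C:2]=[CH2:4]>>[H]/N=[C:2]1\[CH2:4][C:8](=O)O[CH:3]1O`. What changes in this step is this: two carbon-carbon bonds form, a carbon-carbon bond breaks and a carbon-carbon double bond becomes a single bond; the class of this step holds steps that start from two molecules, taken from a public data set and computed anew, that share one pattern of such changes with it. For the class it counts which bonds change and which of them share an atom, nothing else in the molecules; no member has more than 10 non-hydrogen atoms. One molecule is a lactone whose ring of three atoms consists of C3, C8 and an oxygen. C8 carries the carbonyl oxygen, and C3 carries a hydroxyl group and one hydrogen. The other molecule is a ketenimine: C2 has a double bond to the methylene end C4 and a second double bond to a nitrogen that bears one hydrogen. The new bond C3-C2 joins the hydroxyl-bearing ring carbon to the ketenimine carbon C2. The new bond C4-C8 joins the methylene end to the carbonyl carbon. C3-C8 breaks, which opens the ring of three atoms, and C4-C2 drops to a single bond. At the saddle point the reacting atoms C3, C2, C4 and C8 form a ring of four atoms. The product is a lactone with a new ring of five atoms: C2 now bears the imine nitrogen and is bonded to C3 and C4, and C4 is a methylene group between C2 and C8. B3LYP-D3(BJ)/def2-SVP for energies, geometries and harmonic frequencies alike, ideal gases at 298.15 K and 1 atm each; in this class two molecules meet at the saddle point, and barriers count from the separated molecules. A free energy of activation holds more than the electronic barrier: the changes in zero-point energy and thermal enthalpy, and the entropy change times minus the temperature. This step's barrier goes from 40.8 kcal/mol in electronic energy to 52.4 kcal/mol in free energy: by +11.6 kcal/mol. Two molecules become one unit at the saddle point, so free motion turns into vibration: the entropy term alone comes to +12.1 kcal/mol. Among 186 steps of this class the correction runs from +12.2 kcal/mol to +15.2 kcal/mol in four cases of five, with +13.8 kcal/mol as its median; the step told here lies under that range. The rule to carry over: electronic barrier plus 13.8 kcal/mol gives the barrier in free energy, within 1.6 kcal/mol for at least four in five counted steps. The rule's answer for this step is 54.6 kcal/mol, the calculated barrier 52.4 kcal/mol; they part by 2.2 kcal/mol: outside the margin.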